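Nitrone side first, `C/[CH:5]=[N+:2](/C)[O-:1]`: C5 carries a methyl group and a hydrogen, N2 carries the second methyl group and O1, and C5 is double-bonded to N2. Formal charges as drawn: plus on N2, minus on O1. The other partner is ethanesulfonyl cyanide, `CCS(=O)(=O)[C:8]#[N:9]`. C8 is the cyano carbon, and the sulfonyl group sits directly on it. The sulfur of that group holds two oxygens and the ethyl group, which puts the ethyl group one atom away from C8. N9 is the open end of the cyano group and has no substituent at all. Now the change: the two ends of the nitrone join the two ends of the cyano group, in the same step. C5-N9 forms and O1-C8 forms. C5-N2 drops to a single bond, N9-C8 goes from a triple bond to a double bond, and the formal charges on N2 and O1 are gone. What is new in `CCS(=O)(=O)[C:8]1=[N:9][C@H:5](C)[N:2](C)[O:1]1` is one ring of five atoms. C8 now bears O1 and the sulfonyl group; C5 now bears N2, N9, its methyl group and its hydrogen, and is a stereocentre.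

As drawn, this reaction is a 1,3-dipolar cycloaddition of a nitrone to a nitrile; a card (a summary in numbers, counted over reactions of one class) of that class is counted over 32 such reactions that we have computed ourselves; they all pair a nitrone with a cyanoformate ester, a carbamoyl cyanide, a sulfonyl cyanide or an N,N-disubstituted cyanamide. A barrier counts from the separated molecules; all energies are electronic, at ωB97M-V/def2-TZVP//B3LYP-D3(BJ)/def2-SVP in the gas phase. The barriers on the card centre on a median of 7.8 kcal/mol and, for eight of ten, stay between 3.2 kcal/mol and 12.9 kcal/mol. The card's test on itself: each member is left out in turn and given the median of the others; the mean absolute error is 3.6 kcal/mol, and 19% of the estimates lie within two kcal/mol. Estimated from the other members alone, this reaction's barrier is 8.3 kcal/mol. The calculation on this reaction itself puts the barrier at 4.6 kcal/mol. This barrier lies inside the span in which eight of ten of the card's barriers lie. At 3.7 kcal/mol too high, the estimate's miss is about as large as the card's mean error of 3.6 kcal/mol. At the saddle point, C5-N9: between 1.98 Å and 2.14 Å in eight of ten of the card's reactions, 2.06 Å by the card's estimate, 2.10 Å in the calculation; O1-C8: between 1.76 Å and 1.98 Å in eight of ten of the card's reactions, 1.83 Å by the card's estimate, 1.81 Å in the calculation.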